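Look at the drawing with me: `C/[CH:4]=[CH:7]/[CH:8]=[CH2:9].N#Cc1cccc([CH:5]=[O:2])c1>>C[C@@H:4]1[CH:7]=[CH:8][CH2:9][O:2][C@H:5]1c1cccc(C#N)c1`. What sits on the reacting atoms? On the diene side, C4 carries a methyl group and C9 is a plain methylene end. On the other side, C5 is an aldehyde carbon, bonded to a hydrogen and to a benzene ring with a cyano group, and O2 is its carbonyl oxygen. That aldehyde, `N#Cc1cccc(C=O)c1`, stays the same in all eight members. What changes? Only the group on C4, which is methyl in this drawing and elsewhere fluoro, methoxy, hydrogen, bromo, chloro, acetyl or trifluoromethyl. The hydrogen member starts from `C=CC=C`, the acetyl member from `C=C/C=C/C(C)=O`, and you can draw the others the same way.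

Sort them by the atom bonded to C4. You get hydrogen in one member, oxygen in the methoxy member, a halogen in the fluoro, chloro and bromo members, and carbon in the methyl, acetyl and trifluoromethyl members. In each case the varied group stands directly on a reacting atom, while C9 carries hydrogens alone.

What do all eight share? Two bonds form, C4-C5 and C9-O2. C5-O2 drops to a single bond, C4-C7 and C8-C9 drop to single bonds, and C7-C8 rises to a double bond. The product is a six-membered ring with one oxygen, here `C[C@@H:4]1[CH:7]=[CH:8][CH2:9][O:2][C@H:5]1c1cccc(C#N)c1`, and you can walk around it: O2, C5, C4, C7, C8, C9. In the hydrogen member C4 ends up as a methylene; in the other seven it is a stereocentre, next to the stereocentre at C5.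

Two things are open. How high is the climb for each member, and which other quantity changes along with it? For all the energies here, the level is ωB97M-V/def2-TZVP//B3LYP-D3(BJ)/def2-SVP in the gas phase, the energies are given in electronic energy and a barrier is counted from the separated molecules, unless something else is named.

So how high is the climb? In rising order of the barrier in electronic energy above the separated molecules at ωB97M-V/def2-TZVP//B3LYP-D3(BJ)/def2-SVP in the gas phase: the acetyl member, 23.6 kcal/mol; the hydrogen member, 25.9 kcal/mol, and the bromo member, 26.0 kcal/mol, and the chloro member, 26.4 kcal/mol, and the fluoro member, 26.7 kcal/mol, and the methyl member, 26.7 kcal/mol, and the trifluoromethyl member, 26.7 kcal/mol, about the same; the methoxy member, 28.9 kcal/mol. Between these members lies a range of 5.3 kcal/mol between the lowest and the highest value of the barrier in electronic energy above the separated molecules at ωB97M-V/def2-TZVP//B3LYP-D3(BJ)/def2-SVP in the gas phase in the series.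

Take the energy of the whole change next. Going over to the product, the calculation assigns a reaction energy of -22.7 kcal/mol in electronic energy between the separate, relaxed molecules of the two sides at ωB97M-V/def2-TZVP//B3LYP-D3(BJ)/def2-SVP in the gas phase for the acetyl member. Next to it stands a reaction energy of -20.9 kcal/mol in electronic energy between the separate, relaxed molecules of the two sides at ωB97M-V/def2-TZVP//B3LYP-D3(BJ)/def2-SVP in the gas phase for the methoxy member. Then there is a reaction energy of -25.6 kcal/mol in electronic energy between the separate, relaxed molecules of the two sides at ωB97M-V/def2-TZVP//B3LYP-D3(BJ)/def2-SVP in the gas phase for the hydrogen member. Add to these a reaction energy of -26.6 kcal/mol in electronic energy between the separate, relaxed molecules of the two sides at ωB97M-V/def2-TZVP//B3LYP-D3(BJ)/def2-SVP in the gas phase for the bromo member. Does the reaction energy go along with the barrier here?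

Among the eight members, in seven of the thirteen pairs that differ in both, the lower barrier in electronic energy above the separated molecules at ωB97M-V/def2-TZVP//B3LYP-D3(BJ)/def2-SVP in the gas phase goes with the lower reaction energy between the separate, relaxed molecules of the two sides, in the other six with the higher: the two do not go one way together.

Now to the geometry. Where do C4-C5 and C9-O2 stand at the transition state? With a halogen on C4, the optimised structures have lengths of 2.14 Å for C4-C5 and 1.93 Å for C9-O2 at the transition state of the fluoro member, lengths of 2.18 Å for C4-C5 and 1.89 Å for C9-O2 at the transition state of the chloro member and lengths of 2.19 Å for C4-C5 and 1.89 Å for C9-O2 at the transition state of the bromo member. With carbon on C4, you meet lengths of 2.17 Å for C4-C5 and 1.91 Å for C9-O2 at the transition state of the methyl member, lengths of 2.22 Å for C4-C5 and 1.87 Å for C9-O2 at the transition state of the trifluoromethyl member and lengths of 2.21 Å for C4-C5 and 1.86 Å for C9-O2 at the transition state of the acetyl member. The remaining two have lengths of 2.12 Å for C4-C5 and 1.96 Å for C9-O2 at the transition state of the hydrogen member and lengths of 2.19 Å for C4-C5 and 1.84 Å for C9-O2 at the transition state of the methoxy member. Does the C9-O2 distance go along with the barrier here?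

Among the eight members, in five of the eight pairs that differ in both, the lower barrier in electronic energy above the separated molecules at ωB97M-V/def2-TZVP//B3LYP-D3(BJ)/def2-SVP in the gas phase goes with the longer C9-O2 distance at the transition state, in the other three with the shorter: the two do not go one way together; in five further pairs the barrier differs though that distance does not.

Next, turn from distances to bond orders. Bond orders are Wiberg bond orders in the IAO basis, at B3LYP-D3(BJ)/def2-SVP. Where on the path does the saddle point lie? The transition state is central in all eight members. How far have the two new bonds come? Take the acetyl and methoxy cases: the two forming bonds have made 43% of their change in bond order on average at the transition state of the acetyl member, and the two forming bonds have made 46% of their change in bond order on average at the transition state of the methoxy member.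

How evenly do the two new bonds change? The calculation has a synchronicity of 0.98 at the transition state of the fluoro member, a synchronicity of 0.97 at the transition state of the hydrogen member and a synchronicity of 0.97 at the transition state of the methyl member. Look at those three one at a time. C4-C5 and C9-O2 are about equally far along at the transition state of the hydrogen member. C9-O2 and C4-C5 are about equally far along at the transition state of the methyl member, and at the transition state of the fluoro member, C9-O2 and C4-C5 are about equally far along. What about the others? Three of them show a synchronicity of 0.93 at the transition state of the chloro member, a synchronicity of 0.93 at the transition state of the bromo member and a synchronicity of 0.91 at the transition state of the trifluoromethyl member. For the remaining pair you have a synchronicity of 0.86 at the transition state of the acetyl member and a synchronicity of 0.87 at the transition state of the methoxy member. Each member's transition state is the exo one; the endo paths are not compared here.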